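How high is the barrier of the step `CC(=O)[c:1]1nc[cH:4][n:2][n:7]1.COC(=O)CC[C:5]#[CH:6]>>COC(=O)CC[c:5]1[cH:4]cn[c:1](C(C)=O)[cH:6]1.[N:2]#[N:7]` at each level of theory applied to it?

In `CC(=O)[c:1]1nc[cH:4][n:2][n:7]1` the acetyl group sits on C1, a ring carbon bonded to N7 and to a further ring nitrogen. C4 carries a hydrogen and is bonded to N2, which is joined to N7, and the six-membered ring holds three nitrogens. In `COC(=O)CC[C:5]#[CH:6]` C5 carries the chain that ends in the methyl ester group, and C6 is the terminal alkyne carbon with its hydrogen. Two bonds form, C1-C6 and C4-C5. Two break, C1-N7 and N2-C4. This leaves `COC(=O)CCc1ccnc(C(C)=O)c1`, with one nitrogen in its six-membered ring, and N2 and N7 leave as `N#N`.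

The step drawn here, read from left to right, is a Diels-Alder reaction of a triazine or pyridazine with an alkyne in which dinitrogen leaves in the same kinetic step. From the saddle point the path followed at this level leads down to the aromatic ring and dinitrogen and passes the bicyclic adduct's geometry without stopping at a minimum.

The saddle point and the minima on both sides were optimised at B3LYP-D3(BJ)/def2-SVP, and every other level is a single point on those geometries. How high is the barrier at the geometry's own level? What do the single points give, and how far apart do the numbers lie?

The setting, unless another is named: electronic energy, B3LYP-D3(BJ)/def2-SVP, the gas phase, with a barrier measured from the separated molecules. The step has a 16.7 kcal/mol barrier in electronic energy above the separated molecules at B3LYP-D3(BJ)/def2-SVP in the gas phase. The first single point changes the basis set alone and shows a 15.5 kcal/mol barrier in electronic energy above the separated molecules at B3LYP-D3(BJ)/6-31G(d)//B3LYP-D3(BJ)/def2-SVP in the gas phase. The second single point changes functional and basis set and shows a 21.3 kcal/mol barrier in electronic energy above the separated molecules at ωB97M-V/def2-TZVP//B3LYP-D3(BJ)/def2-SVP in the gas phase.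

Now the reaction energies, level by level in the same order. The geometry's own level gives a reaction energy that comes to -106.3 kcal/mol in electronic energy between the separate, relaxed molecules of the two sides at B3LYP-D3(BJ)/def2-SVP in the gas phase. The first single point shows a reaction energy that comes to -106.6 kcal/mol in electronic energy between the separate, relaxed molecules of the two sides at B3LYP-D3(BJ)/6-31G(d)//B3LYP-D3(BJ)/def2-SVP in the gas phase. The second shows a reaction energy that comes to -106.6 kcal/mol in electronic energy between the separate, relaxed molecules of the two sides at ωB97M-V/def2-TZVP//B3LYP-D3(BJ)/def2-SVP in the gas phase.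

What remains is the shift of each barrier against the geometry's own level. For the basis set alone, from B3LYP-D3(BJ)/def2-SVP to B3LYP-D3(BJ)/6-31G(d)//B3LYP-D3(BJ)/def2-SVP the barrier, counted from the separated molecules, falls by 1.2 kcal/mol; both barriers are in electronic energy in the gas phase. With functional and basis set both changed, from B3LYP-D3(BJ)/def2-SVP to ωB97M-V/def2-TZVP//B3LYP-D3(BJ)/def2-SVP the barrier, counted from the separated molecules, rises by 4.6 kcal/mol; both barriers are in electronic energy in the gas phase.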